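Notes to self on what "the barrier" means for this cycloaddition. Start with the groups. In the diene `Br[C:2]([CH:6]=[CH2:5])=[CH2:7]` the bromine sits on C2, an inner carbon; C5 and C7 are the two methylene ends, and C6 carries only hydrogen. In the alkene `N#C/[CH:8]=[CH:1]/Cl` the chlorine sits on C1 and the cyano group on C8, on opposite sides of the double bond as drawn. The product `N#C[C@H:8]1[CH2:7][C:2](Br)=[CH:6][CH2:5][C@@H:1]1Cl` is a six-membered ring.

Reading the bonds off the drawings: C5-C1 forms and C7-C8 forms. C5-C6, C2-C7 and C1-C8 each drop to a single bond, and C6-C2 rises to a double bond. The chlorine-bearing carbon therefore joins the methylene end remote from the bromine, and the cyano-bearing carbon joins the methylene end next to it. At the saddle point the reacting atoms form a ring of six atoms, and the approach is exo.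

Open questions: how high is the barrier, from which zero is it counted, and how does the number depend on the level?

Convention before any energy: the level is ωB97M-V/def2-TZVP//B3LYP-D3(BJ)/def2-SVP in the gas phase and the energies are given in electronic energy, unless something else is named; a barrier is counted from the separated molecules. With that fixed, the calculation gives a 20.5 kcal/mol barrier in electronic energy above the separated molecules at ωB97M-V/def2-TZVP//B3LYP-D3(BJ)/def2-SVP in the gas phase.

Now the zero. What does the count come to from the other starting point? The same saddle point then shows a 23.7 kcal/mol barrier in electronic energy above the complex of the two partners at ωB97M-V/def2-TZVP//B3LYP-D3(BJ)/def2-SVP in the gas phase. How far apart do the two zeros lie at the geometry's own level? There, counted from the complex of the two partners the barrier in electronic energy at B3LYP-D3(BJ)/def2-SVP in the gas phase is 4.3 kcal/mol higher than counted from the separated molecules. One caution: in a basis of this size each partner borrows the other's basis functions once the two are close, which lowers the complex and the transition state by a few kcal/mol against the separated molecules (basis-set superposition).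

Next the level, with the geometries left untouched. What does each functional make of the same structures? Side by side, on the geometries optimised at B3LYP-D3(BJ)/def2-SVP, the saddle point's and those of the minima on both sides, the barrier in electronic energy above the separated molecules in the gas phase comes to 14.3 kcal/mol at B3LYP-D3(BJ)/def2-SVP, 12.7 kcal/mol at PBE0-D3(BJ)/def2-SVP, 18.7 kcal/mol at ωB97X-D/def2-SVP and 20.5 kcal/mol at ωB97M-V/def2-TZVP. Then the shifts against the geometry's own level, one at a time. Going from B3LYP-D3(BJ)/def2-SVP to PBE0-D3(BJ)/def2-SVP//B3LYP-D3(BJ)/def2-SVP, in electronic energy in the gas phase, lowers the barrier, counted from the separated molecules, by 1.6 kcal/mol. For the other double-zeta level, going from B3LYP-D3(BJ)/def2-SVP to ωB97X-D/def2-SVP//B3LYP-D3(BJ)/def2-SVP, in electronic energy in the gas phase, raises the barrier, counted from the separated molecules, by 4.4 kcal/mol.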